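`CO[CH2:2][O:1][N:9](C)N(C)C`

How far apart do two calculations place the barrier for carrying C2 from O1 over to N9, and what does that say for a next step of the same class? C2-N9 has to form and C2-O1 has to break in `CO[CH2:2][O:1][N:9](C)N(C)C>>CO[CH2:2][N+:9](C)(N(C)C)[O-:1]`. A carbon-nitrogen bond forms and a carbon-oxygen bond breaks: this pattern the step shares with the other members of its class, steps that start from one molecule, all from two public data sets, all recomputed alike. The sorting looks at the changing bonds and at which of them share an atom, at nothing beyond in the molecule; the members hold up to 10 non-hydrogen atoms. The reactant is an open chain with no ring and no formal charge. C2 is a methylene carbon with two hydrogens, and it links a methoxy group to O1. O1 is bonded to C2 and to N9, which places the reacting atoms in a chain, C2, O1, N9, with the two changing bonds sharing C2. N9 bears a methyl group and a dimethylamino group, whose nitrogen is bonded directly to N9. In the product the new C2-N9 bond gives N9 four bonds, to C2, O1, the methyl carbon and the dimethylamino nitrogen, and a formal positive charge; O1, now bonded to N9 alone, bears a formal negative charge. Electronic energies in the gas phase, barriers from the minimum at the reactant end of the path; both levels on geometries from B3LYP-D3(BJ)/def2-SVP. From B3LYP/def2-SVP to B3LYP-D3(BJ)/def2-SVP this step's barrier goes from 70.4 kcal/mol to 68.6 kcal/mol: by -1.8 kcal/mol. The 120 steps of its class computed alike show -0.8 kcal/mol in the median for that change, eight of ten between -1.8 kcal/mol and -0.2 kcal/mol: this step lies at the lower edge of that span. A median move of -0.8 kcal/mol is less than the scatter around it: the allowance counts for more than the median; for a next step computed alike expect the barrier at B3LYP-D3(BJ)/def2-SVP within 1.0 kcal/mol of its barrier at B3LYP/def2-SVP plus the class's median: eight of ten or more of the counted steps lay inside. With nothing added this step's barriers at B3LYP/def2-SVP and at B3LYP-D3(BJ)/def2-SVP lie 1.8 kcal/mol apart; the sum with the median, 69.6 kcal/mol, is 1.0 kcal/mol off, within the allowance. This step is one of the 120 steps counted.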